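Student: In `C/[C:6](=[CH:4]/[C:8](CC#N)=[O:3])[O:7][Si:2](C)(C)C>>C[C:6](/[CH:4]=[C:8](/CC#N)[O:3][Si:2](C)(C)C)=[O:7]`, which bonds have to be made and broken, and how far does the barrier of this step move from one kind of calculation to another?

Tutor: The bond O3-Si2 has to be made and the bond O7-Si2 has to be broken; the other changes are changes of bond order along the chain between the two oxygens. The step drawn here, read from left to right, is a 1,5-shift of a silyl group between the two oxygens of a silyl enol ether of a 1,3-dicarbonyl compound.

Start with the reactant, an open chain. O7 carries the trimethylsilyl group through Si2, and Si2 bears three methyl groups besides O7. O7 sits on C6, which also bears a methyl group and is joined by a double bond to C4. C4 carries one hydrogen and links C6 to C8. C8 is a ketone carbon: it holds O3 by a double bond and bears a cyanomethyl group, whose methylene end stands between C8 and the cyano group. O3 is bonded to C8 alone. As drawn, O7 and C8 stand on the same side of the double bond between C4 and C6. The two oxygens are linked through the chain O3, C8, C4, C6, O7.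

Now read the change. O3-Si2 forms and O7-Si2 breaks. O3-C8 drops to a single bond, C8-C4 rises to a double bond, C4-C6 drops to a single bond and C6-O7 rises to a double bond. In the product, O7 is the ketone oxygen on C6 and O3 is the silyl ether oxygen on C8, and C8 still bears the cyanomethyl group. As drawn, C6 and O3 stand on the same side of the new double bond between C4 and C8.

The geometries come from B3LYP-D3(BJ)/def2-SVP; the barriers, electronic energies in the gas phase, count from the reactant at its lowest located minimum. This step's barrier reads 14.3 kcal/mol at M06-2X/def2-TZVP and 12.1 kcal/mol at ωB97M-V/def2-TZVP, a move by -2.2 kcal/mol. The 49 steps of its class computed alike show -1.4 kcal/mol in the median for that change, eight of ten between -1.9 kcal/mol and -0.8 kcal/mol: this step lies under the lower end of that span. In eight of ten or more of these steps the class's median, added to the barrier at M06-2X/def2-TZVP, gave the barrier at ωB97M-V/def2-TZVP to within 0.6 kcal/mol: on a next step of the class computed alike allow for that much. Tried on this step: 12.9 kcal/mol expected, 12.1 kcal/mol found at ωB97M-V/def2-TZVP: off by 0.8 kcal/mol, outside the allowance.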